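In `CC/[CH:1]=[N+:5](/C)[O-:3]`, C1 bears an ethyl group and one hydrogen and is double-bonded to N5, which carries a methyl group and a formal positive charge; O3, bonded to N5, carries the formal negative charge. In `COC[C:9]#[CH:6]`, the triple bond C9-C6 ends at C6 in a hydrogen, and C9 bears a methoxymethyl group, whose methylene carbon is bonded directly to C9. The reaction as drawn is `CC/[CH:1]=[N+:5](/C)[O-:3].COC[C:9]#[CH:6]>>CC[C@H:1]1[N:5](C)[O:3][CH:6]=[C:9]1COC`. As drawn, from left to right, this step is a 1,3-dipolar cycloaddition of a nitrone to an alkyne.

The atoms C1, N5 and O3 make up the three-atom chain of the nitrone, and its two ends, C1 and O3, are the atoms that take up new bonds. The alkyne brings its two triple-bonded carbons, and the labels show how the ends pair: C1 meets the substituted carbon C9, and O3 meets the terminal carbon C6. Thus C1-C9 forms and O3-C6 forms, so two new sigma bonds join the molecules. In the same step, C1-N5 drops to a single bond and C9-C6 drops to a double bond. N5-O3 is drawn as a single bond on both sides of the reaction. At the saddle point, the reacting atoms form a ring of five atoms.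

The product `CC[C@H:1]1[N:5](C)[O:3][CH:6]=[C:9]1COC` is a neutral five-membered ring with one oxygen, one nitrogen and one ring double bond. C1 is now a stereocentre, and the methoxymethyl group stands on the neighbouring ring carbon C9.

Barriers from the separated molecules, in electronic energy, in the gas phase, on geometries optimised at B3LYP-D3(BJ)/def2-SVP. Between B3LYP-D3(BJ)/def2-SVP and ωB97M-V/def2-TZVP this step's barrier moves by +5.0 kcal/mol: from 7.4 kcal/mol to 12.4 kcal/mol. Of its class 194 steps are computed alike: for them that move has a median of +4.8 kcal/mol, and eight of ten lie between +3.5 kcal/mol and +5.6 kcal/mol: this step lies inside that span. Add the class's median to a barrier at B3LYP-D3(BJ)/def2-SVP: in eight of ten or more of these steps the sum lay within 1.3 kcal/mol of the barrier at ωB97M-V/def2-TZVP; on a next step of the class allow for as much. For this step too the sum came within the allowance: 12.2 kcal/mol, 0.2 kcal/mol from its barrier at ωB97M-V/def2-TZVP; without the median added the miss is 5.0 kcal/mol; this step is one of the 194 steps counted.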